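In `CO[C:6]1=[C:8](C=O)[CH2:1][C:5](=O)[O:9][CH2:7]1>>CO[C:6]([C:8](C=O)=[CH2:1])=[CH2:7].O=[C:5]=[O:9]`, a methoxy group sits on C6 and a formyl group on C8, the two carbons of the ring double bond. As drawn, from left to right, this step is a retro-hetero-Diels-Alder loss of carbon dioxide from a 3,6-dihydro-2-pyranone to a diene.

What does the ring of the reactant contain? It is a six-membered ring of five carbons and one oxygen. Going round from C6, the ring atoms are C8, C1, C5, O9 and C7, and C7 closes the ring back to C6. C5 also carries a carbonyl oxygen outside the ring, so C5 and O9 form a cyclic ester.

What stands beside the two ring methylene groups? C1 carries two hydrogens and lies between C8 and the carbonyl carbon C5. Its neighbour C8 bears the formyl group. C7 also carries two hydrogens and lies between O9 and C6. Its neighbour C6 bears the methoxy group.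

Which bonds are lost? Two bonds break, C1-C5 and C7-O9, and both are ring bonds. The bond O9-C5 lies between them, so C5, O9 and the carbonyl oxygen split off as one unit.

What becomes of the other ring bonds? C1-C8 rises to a double bond and C6-C7 rises to a double bond. C8-C6 drops to a single bond. O9-C5 rises to a double bond.

What is new in the products? The ring is gone. The open-chain diene `[CH2:1]=[C:8](C=O)[C:6](=[CH2:7])OC` has methylene ends at C1 and C7, and the bond C8-C6 joins its two double bonds. The second product, `O=[C:5]=[O:9]`, is carbon dioxide, with C5 now bearing two double-bonded oxygens.

Barriers from the reactant at its lowest located minimum, in electronic energy, in the gas phase, on geometries optimised at B3LYP-D3(BJ)/def2-SVP. This step's barrier reads 53.9 kcal/mol at M06-2X/def2-TZVP and 52.4 kcal/mol at ωB97M-V/def2-TZVP, a move by -1.5 kcal/mol. Over 476 steps of the class, computed alike, that change has a median of -1.4 kcal/mol; its middle eight tenths run from -1.8 kcal/mol to -0.9 kcal/mol: this step lies inside that span. In eight of ten or more of these steps the class's median, added to the barrier at M06-2X/def2-TZVP, gave the barrier at ωB97M-V/def2-TZVP to within 0.5 kcal/mol: on a next step of the class computed alike allow for that much. Held against this step: the sum, 52.5 kcal/mol, lies 0.1 kcal/mol from the barrier at ωB97M-V/def2-TZVP, 52.4 kcal/mol: inside the allowance.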